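Start with what sits where. The nitrogen chain of `C/[N:6]=[N+:5](\C)[N-:1]C` runs N6, N5, N1, and each of the three nitrogens carries one methyl group. N6 is double-bonded to N5. N5 is drawn with a plus sign, and N1 is drawn with a minus sign and joined to N5 by a single bond. The other molecule, `C[C:7]#[C:2]Br`, has a triple bond between C7 and C2; C7 carries a methyl group and C2 carries a bromine atom. So each end of the triple bond has one substituent, and each end of the nitrogen chain has one methyl group, with a third methyl group on the middle nitrogen.

As drawn, the step reads `C/[N:6]=[N+:5](\C)[N-:1]C.C[C:7]#[C:2]Br>>C[N:6]1[N:5](C)[N:1](C)[C:2](Br)=[C:7]1C`. The step drawn here, read from left to right, is a 1,3-dipolar cycloaddition of an azimine to an alkyne.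

Two bonds form, N6-C7 and N1-C2. N1, drawn with the minus sign, goes to the bromine-bearing carbon C2, and N6 goes to the methyl-bearing carbon C7. The five atoms N6, N5, N1, C2 and C7 then make one ring. N6-N5 drops to a single bond. C7-C2 drops to a double bond, and the bromine atom stays on C2. All three methyl groups stay on their nitrogens. From the drawing alone, two things stay open: the place of the transition state along the way, and the height of its barrier.

Bond orders are Wiberg bond orders in the IAO basis and charges are IAO charges. What follows is electronic energy at B3LYP-D3(BJ)/def2-SVP in the gas phase wherever nothing else is named, with each barrier counted from the complex of the two partners.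

Look at the pairs N6, C7 and N1, C2: 2% into the stretch of the path in which the bonds change, the electronic energy at B3LYP-D3(BJ)/def2-SVP in the gas phase stands at 10.9 kcal/mol above the complex of the two partners; N6-C7 is 2.65 Å long (bond order 0.06), N1-C2 is 2.65 Å long (0.06).

Where, on the way to N6-C7 and N1-C2, does the transition state lie? The transition state lies at 41% of the stretch of the path in which the bonds change.

How far have the changes at N6-C7 and N1-C2 come at that transition state? Judged by how far the bond changes have come, the transition state is early.

How high does the transition state on the way to N6-C7 and N1-C2 stand? The calculation finds a barrier of 16.8 kcal/mol in electronic energy above the complex of the two partners at B3LYP-D3(BJ)/def2-SVP in the gas phase. Right beside that comes a barrier of 19.5 kcal/mol in electronic energy above the complex of the two partners at ωB97M-V/def2-TZVP//B3LYP-D3(BJ)/def2-SVP in the gas phase. The path runs in one stage.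

Watch N6-C7 and N1-C2 again: 49% into the stretch of the path in which the bonds change, the electronic energy at B3LYP-D3(BJ)/def2-SVP in the gas phase stands at 16.2 kcal/mol above the complex of the two partners; N6-C7 is 2.16 Å long (bond order 0.37), N1-C2 is 2.09 Å long (0.40).

The point at 49% of that stretch is not the path's end: its energy stands 64.4 kcal/mol above the minimum at the product end of the path. The step has a reaction energy of -48.2 kcal/mol in electronic energy between the minima at the two ends of the path at B3LYP-D3(BJ)/def2-SVP in the gas phase.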